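Before any calculation, a forecaster could see the drawn structures, the bonds that change, the level and the medium, and could see no computed number. The reaction as drawn is `O=C1CC[N+:2](=[CH2:4])[N-:7]1.COB(OC)[CH:3]=[CH2:6]>>COB(OC)[C@H:3]1[N:7]2C(=O)CC[N:2]2[CH2:4][CH2:6]1`. As drawn, from left to right, this step is a 1,3-dipolar cycloaddition of an azomethine imine to an alkene. Partner A is `[CH2:4]=[N+:2]1CCC(=O)[N-:7]1`, which bears N2, C4 and N7, and partner B is `[CH2:6]=[CH:3]B(OC)OC`, which bears C3 and C6.

Partner A is built on a five-membered ring that holds a carbonyl group. In that ring N2 carries the positive formal charge and a double bond to the methylene carbon C4, while N7 carries the negative formal charge and is bonded to the carbonyl carbon. In partner B, C3 bears the dimethoxyboryl group and is double-bonded to the terminal carbon C6. Two bonds form, C4-C6 and N7-C3. C4-N2 and C6-C3 each drop to a single bond. The product holds two fused five-membered rings.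

The forecaster reasoned that C4 would be electrophilic on account of the positively charged N2 beside it. It reasoned that N7 would be the nucleophilic end, with its lone pair delocalized into the neighbouring carbonyl. The forecaster expected the empty boron orbital to conjugate with the double bond. C3 should then stabilize negative charge, and the forecaster mistakenly inferred that C6 should donate electron density to an electrophile, though this conjugation makes C6 the electrophilic end of the alkene. The forecaster concluded that C4-C6 would be the shorter forming bond at the transition state. N7-C3 was expected to be the longer one because the carbonyl should stabilize N7. The forecaster pictured a central transition state, with both forming bonds still long. It judged the dipole reactive and the alkene moderately activated. The forecaster inferred a figure for the barrier from these two judgments.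

The optimised transition state comes with a single imaginary frequency of 388i cm-1. Along the path the bonds change in one stage. In the motion across this saddle point, of the stretching of the two forming bonds in the imaginary mode, C4-C6 makes up 87%.

For the carbon-carbon bond, the calculation gives a C4-C6 distance of 1.54 Å at the product end of the path and a C4-C6 distance of 2.05 Å at the transition state. The forecast of 2.20 Å for C4-C6 proved 0.15 Å too long, which counts as a hit. The nitrogen-carbon bond comes with an N7-C3 distance of 1.45 Å at the product end of the path and an N7-C3 distance of 2.44 Å at the transition state. The forecast of 2.48 Å for N7-C3 proved 0.04 Å too long, which counts as a hit.

How far have the bonds come at that point? In what follows, by bond order is meant the Wiberg bond order in the IAO basis, by charge the IAO charge, at B3LYP-D3(BJ)/def2-SVP. The forming bonds stand at C4-C6 with a bond order of 0.47 at the transition state and N7-C3 with a bond order of 0.22. The two bonds drawn double in the reactants stand at C4-N2 with a bond order of 1.33 and C6-C3 with a bond order of 1.49. C4-C6 has made 45% of its change in bond order, and N7-C3 has made 22% of its change in bond order. The two forming bonds have made 34% of their change in bond order on average. The blind forecast that the transition state would be central does not hold: this is an early transition state.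

Charge moves between the molecules as well: partner A has given up 0.03 e of charge at the transition state, and partner B has taken up 0.03 e of charge at the transition state. In the frontier orbitals, the gap from the HOMO of partner A to the LUMO of partner B at B3LYP-D3(BJ)/def2-SVP, 5.5 eV, and the gap from the HOMO of partner B to the LUMO of partner A at B3LYP-D3(BJ)/def2-SVP, 5.6 eV, are about the same.

Now the energies. For these, unless the sentence names something else, read every energy as electronic energy with zero-point energy at ωB97M-V/def2-TZVP on geometries from B3LYP-D3(BJ)/def2-SVP in the gas phase and every barrier as measured from the separated molecules. Over the whole step the calculation has a -40.8 kcal/mol reaction energy between the separate, relaxed molecules of the two sides, in electronic energy with zero-point energy at ωB97M-V/def2-TZVP//B3LYP-D3(BJ)/def2-SVP in the gas phase. Turning to the barrier, level after level on the same structures (the saddle point and the minima on both sides, from B3LYP-D3(BJ)/def2-SVP), the barrier in electronic energy with zero-point energy above the separated molecules in the gas phase reads 8.2 kcal/mol at B3LYP/6-31G(d), 2.7 kcal/mol at ωB97X-D/6-311+G(d,p) and 4.0 kcal/mol at ωB97M-V/def2-TZVP. The blind forecast of 13.0 kcal/mol for the barrier in electronic energy with zero-point energy above the separated molecules at ωB97M-V/def2-TZVP//B3LYP-D3(BJ)/def2-SVP in the gas phase proved 9.0 kcal/mol too high.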